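Question: how high is the barrier for the exchange between `[H]/N=C\C=N\[H]` and `NN`, and what does each level of theory give for it?

Start from the structures as drawn. In `[H]/N=[CH:5]\[CH:1]=N\[H]`, C1 and C5 are joined by a single bond, and each of them carries one hydrogen and a double bond to an imine nitrogen. In `N[NH2:6]`, N6 bears H6, a further hydrogen and the neighbouring amino group. The products are `N=[CH2:1]` and `[H]/N=[CH:5]\[NH:6]N`. Reading one side against the other, four bonds change. N6-H6 breaks and C1-C5 breaks. H6-C1 forms and N6-C5 forms. The diimine is thus split at its central bond: C1 leaves with H6 as part of the small imine, while C5 keeps its own imine group and takes up N6 with the amino group still attached. At the saddle point the reacting atoms C1, C5, N6 and H6 make up a ring of four atoms.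

Three things are open. How high does this saddle point lie above the two reactants? What energy separates the two sides of the reaction? By how much does each number differ among the levels applied to the same set of optimised structures?

A convention comes before any energy: the level is B3LYP-D3(BJ)/def2-SVP in the gas phase and the energies are given in electronic energy, unless something else is named; a barrier is counted from the separated molecules. For the geometry's own level the calculation gives a 59.0 kcal/mol barrier in electronic energy above the separated molecules at B3LYP-D3(BJ)/def2-SVP in the gas phase. The balance of the step comes out as a -8.5 kcal/mol reaction energy in electronic energy between the separate, relaxed molecules of the two sides at B3LYP-D3(BJ)/def2-SVP in the gas phase.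

Next in line is the level of the same name with the dispersion correction left off. A single point on each of the optimised structures yields a 64.2 kcal/mol barrier in electronic energy above the separated molecules at B3LYP/def2-SVP//B3LYP-D3(BJ)/def2-SVP in the gas phase. Against the geometry's own level, in electronic energy in the gas phase, the change from B3LYP-D3(BJ)/def2-SVP to B3LYP/def2-SVP//B3LYP-D3(BJ)/def2-SVP raises the barrier, counted from the separated molecules, by 5.2 kcal/mol. Between reactants and products this level has a -8.3 kcal/mol reaction energy in electronic energy between the separate, relaxed molecules of the two sides at B3LYP/def2-SVP//B3LYP-D3(BJ)/def2-SVP in the gas phase.

The remaining level differs in both its functional and its basis set. Its single points put the saddle point at a 66.1 kcal/mol barrier in electronic energy above the separated molecules at ωB97M-V/def2-TZVP//B3LYP-D3(BJ)/def2-SVP in the gas phase. For the two sides it finds a -5.7 kcal/mol reaction energy in electronic energy between the separate, relaxed molecules of the two sides at ωB97M-V/def2-TZVP//B3LYP-D3(BJ)/def2-SVP in the gas phase. As for the barrier's shift, in electronic energy in the gas phase, the change from B3LYP-D3(BJ)/def2-SVP to ωB97M-V/def2-TZVP//B3LYP-D3(BJ)/def2-SVP raises the barrier, counted from the separated molecules, by 7.1 kcal/mol.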